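`CN(C)C(=O)[C@:7]1(C)[CH2:2][O:6][C:8]1=O>>CN(C)C(=O)[C:7](C)=[CH2:2].O=[C:8]=[O:6]`

`C[C@@:7]1(CC#N)[CH2:2][O:6][C:8]1=O>>C[C:7](CC#N)=[CH2:2].O=[C:8]=[O:6]`

Read from left to right, both reactions drawn here are of one class: each is a loss of carbon dioxide from a beta-lactone ([2+2] cycloreversion to an alkene).

The single change between the two structures is the group on C7. The dimethylcarbamoyl member carries a dimethylcarbamoyl group there, a carbonyl carbon bearing a dimethylamino nitrogen; the cyanomethyl member carries a cyanomethyl group, a methylene bearing a cyano group. Each reactant is built on a four-membered lactone ring. The ring runs from the methylene carbon C2 through the ring oxygen O6 to the carbonyl carbon C8 and closes through the quaternary carbon C7, which bears a methyl group in both members. Two bonds break in both reactions: C7-C8 and C2-O6. No bond forms between atoms that are apart in the reactant. C7-C2 rises to a double bond, and O6-C8 rises to a double bond. The changed group sits directly on C7, an atom of a breaking ring bond, and stays bonded to it throughout. The products are carbon dioxide, made up of C8, O6 and the carbonyl oxygen on C8, and an alkene with a methylene end at C2 and, on C7, the methyl group and the changed group.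

Two barriers that lie 1.0 kcal/mol or less apart count as too close to call; a barrier means, for both members, the height above the reactant at its lowest located minimum; the geometries come from the gas phase for both media; all barriers here are electronic energies from one level, B3LYP-D3(BJ)/def2-SVP. The dimethylcarbamoyl member comes to a barrier of 40.6 kcal/mol in the gas phase, the cyanomethyl member to one of 40.3 kcal/mol; at 0.3 kcal/mol apart the two are too close to call. The barriers in a conductor-like polarizable continuum model of acetonitrile are 40.1 kcal/mol for the dimethylcarbamoyl member and 38.9 kcal/mol for the cyanomethyl member: the two lie 1.2 kcal/mol apart, and the cyanomethyl member has the lower barrier. From the gas phase to the conductor-like model of acetonitrile the dimethylcarbamoyl member's barrier moves by -0.5 kcal/mol and the cyanomethyl member's by -1.4 kcal/mol; the gap, the cyanomethyl member's barrier less the dimethylcarbamoyl member's, goes from -0.3 kcal/mol to -1.2 kcal/mol: a move of 0.9 kcal/mol. Across 196 counted pairs of 106 reactions in this class, a single barrier moves by a median of 4.3 kcal/mol, the gap of a pair by a median of 1.4 kcal/mol, signs left aside; eight of ten gaps keep within 3.1 kcal/mol; where the gap is called in the gas phase, in 151 pairs, the order holds in the conductor-like model of acetonitrile in 140, turns in none and is too close to call in 11; this pair is among those counted. Where a further pair of the class comes in, the gap in the gas phase carries over to the conductor-like model of acetonitrile as it is, within 3.1 kcal/mol in eight cases of ten; the barriers themselves move at least twice as far: 4.3 kcal/mol in the median against 1.4 kcal/mol; what is counted is how the change of medium carries through a pair, not the error of the continuum model. Worked on this pair: a move of 0.9 kcal/mol, within the 3.1 kcal/mol that eight of ten keep; the order of the two is too close to call in the gas phase and called in the conductor-like model of acetonitrile, with the cyanomethyl member the lower.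

How often such an estimate holds was counted on some computed cases of the class; for further cases it may hold less often.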